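The molecule `CC[C@@:7]1(c2ccc(Br)cc2)[CH2:5][C:8](=O)[O:6]1` holds a four-membered ring. C7 carries an ethyl group and a para-bromophenyl group, and it is bonded to O6 and to C5. C5 is a methylene carbon lying between C7 and C8. C8 bears the carbonyl oxygen and is bonded to O6.

What happens to this ring? The step as drawn runs `CC[C@@:7]1(c2ccc(Br)cc2)[CH2:5][C:8](=O)[O:6]1>>CC[C:7](c1ccc(Br)cc1)=[CH2:5].O=[C:8]=[O:6]`. As drawn, from left to right, this step is a loss of carbon dioxide from a beta-lactone ([2+2] cycloreversion to an alkene). C5-C8 and C7-O6 break. C5-C7 rises to a double bond, and O6-C8 rises to a double bond in carbon dioxide.

What might one foresee from these structures alone? The forecaster reasoned that C7-O6 should break ahead of C5-C8 and leave positive charge on C7. It reasoned that the aryl and ethyl groups on C7 would stabilise that charge. The forecaster concluded that the barrier should lie below that of an unsubstituted ring. It also expected the strength of the breaking bonds to keep a barrier in place. The forecaster expected the opening of the ring and the stability of carbon dioxide to carry the reaction downhill.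

How high is the climb? Barriers are counted from the reactant at its lowest located minimum; unless something else is named they are given in electronic energy, in the gas phase, at ωB97M-V/def2-TZVP//B3LYP-D3(BJ)/def2-SVP. On that footing the calculation finds a 38.8 kcal/mol barrier in electronic energy above the reactant at its lowest located minimum at ωB97M-V/def2-TZVP//B3LYP-D3(BJ)/def2-SVP in the gas phase. The blind forecast of 32.0 kcal/mol for the barrier in electronic energy above the reactant at its lowest located minimum at ωB97M-V/def2-TZVP//B3LYP-D3(BJ)/def2-SVP in the gas phase was 6.8 kcal/mol too low.

What does the kind of energy do to this figure? Zero-point energy is the vibrational energy that a molecule keeps even at absolute zero. Counting that term, the climb comes to a 36.9 kcal/mol barrier in electronic energy with zero-point energy above the reactant at its lowest located minimum at ωB97M-V/def2-TZVP//B3LYP-D3(BJ)/def2-SVP in the gas phase. Next comes a 37.2 kcal/mol barrier in enthalpy above the reactant at its lowest located minimum at ωB97M-V/def2-TZVP//B3LYP-D3(BJ)/def2-SVP in the gas phase. The saddle point then carries a 36.3 kcal/mol barrier in free energy (harmonic, 1 atm) above the reactant at its lowest located minimum at ωB97M-V/def2-TZVP//B3LYP-D3(BJ)/def2-SVP in the gas phase. The treatment of the low modes brings a 36.5 kcal/mol barrier in free energy (low modes after Grimme, 1 atm) above the reactant at its lowest located minimum at ωB97M-V/def2-TZVP//B3LYP-D3(BJ)/def2-SVP in the gas phase. The last variation, the standard state, brings a 36.3 kcal/mol barrier in free energy (harmonic, 1 M) above the reactant at its lowest located minimum at ωB97M-V/def2-TZVP//B3LYP-D3(BJ)/def2-SVP in the gas phase and a 36.5 kcal/mol barrier in free energy (low modes after Grimme, 1 M) above the reactant at its lowest located minimum at ωB97M-V/def2-TZVP//B3LYP-D3(BJ)/def2-SVP in the gas phase.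

From where is the climb counted? The minimum at the reactant end of the path is a starting point of its own, and from there the calculation has a 35.4 kcal/mol barrier in electronic energy above the minimum at the reactant end of the path at ωB97M-V/def2-TZVP//B3LYP-D3(BJ)/def2-SVP in the gas phase.

Where does the step lead? The path ends with a reaction energy of -13.6 kcal/mol in electronic energy between the minima at the two ends of the path at ωB97M-V/def2-TZVP//B3LYP-D3(BJ)/def2-SVP in the gas phase. The same two minima give a reaction energy of -16.9 kcal/mol in electronic energy between the minima at the two ends of the path at B3LYP-D3(BJ)/def2-SVP in the gas phase. The separated molecules give a reaction energy of -6.3 kcal/mol in electronic energy between the separate, relaxed molecules of the two sides at ωB97M-V/def2-TZVP//B3LYP-D3(BJ)/def2-SVP in the gas phase. The blind forecast of -17.0 kcal/mol for the reaction energy in electronic energy between the separate, relaxed molecules of the two sides at ωB97M-V/def2-TZVP//B3LYP-D3(BJ)/def2-SVP in the gas phase was 10.7 kcal/mol too low.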